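The forecaster thought first of a four-membered ring coming apart inside a fused bicycle. The drawn reactant is `C[C@H]1C[C@@]2(O)C[C@@H]12`, and with labels the whole step is `C[C@H:9]1[CH2:5][C@@:3]2(O)C[C@@H:4]12>>C[CH:9]=[CH2:5].O[C:3]1=[CH:4]C1`. The four-membered ring consists of C9, C5, C3 and C4. C9 bears a methyl group, C3 bears the hydroxyl group, and C3 and C4 also belong to the three-membered ring. Between reactant and products C9-C4 breaks and C5-C3 breaks. C9-C5 rises to a double bond, which gives `C=CC`. C3-C4 rises to a double bond inside the small ring, which gives `OC1=CC1`.

The forecaster reasoned that splitting two single bonds of such a ring in one constrained motion should be electronically unfavourable. It expected one of the two bonds to be largely gone at the saddle point, and it expected the other to be only stretched. The forecaster argued that a radical centre at C9 would be secondary thanks to the methyl group, while a centre at C5 would be primary. Although a hydroxyl group normally stabilises a radical centre more than a methyl group does, the forecaster mistakenly judged the hydroxyl group on C3 to be the weaker helper for a radical. C9-C4 was therefore expected to be the long bond, and C5-C3 was expected to stay partly bonded. The forecaster thought that the three-membered ring with a double bond would be a costly product, so that the step should cost energy. It reasoned that this would push the transition state late and should keep the barrier high.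

Now the calculated geometry. The reactant has C9-C4 measuring 1.54 Å in the reactant as the data set optimised it and C5-C3 measuring 1.54 Å. The saddle point, a ring of four reacting atoms, has C9-C4 at 2.32 Å and C5-C3 at 2.05 Å at the transition state, and the calculation gives a single imaginary frequency of 873i cm-1. For the bonding, the bond orders are of Wiberg's kind, in the IAO basis and the charges are IAO charges, at B3LYP-D3(BJ)/def2-SVP on the data set's geometries. The calculation gives C9-C4 with a bond order of 0.20 at the transition state and C5-C3 with a bond order of 0.36. The two bonds that become double appear as C9-C5 with a bond order of 1.27 and C3-C4 with a bond order of 1.13. On the two breaking bonds as a pair: the two breaking bonds have made 71% of their change in bond order on average. The charges at the saddle point include a charge of -0.43 e on C4 and a charge of 0.30 e on C3.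

How high is the hill? For what comes next, energies are given in electronic energy at B97-D3/def2-mSVP in the gas phase, unless something else is named, and a barrier is counted from the reactant as the data set optimised it. The energies at B97-D3/def2-mSVP are those of the data set of Grambow, Pattanaik and Green; the set checked that the motion of the imaginary mode fits the bonds that change and reports no path followed down from the saddle point; bond orders, charges and any energy named at B3LYP-D3(BJ)/def2-SVP are ours, on the data set's geometries. The calculation gives a barrier of 87.3 kcal/mol in electronic energy at B97-D3/def2-mSVP in the gas phase (above the reactant as the data set optimised it). Between the two sides it gives a reaction energy of 30.8 kcal/mol in electronic energy at B97-D3/def2-mSVP in the gas phase (between the two sides as the data set optimised them). For the back reaction it gives a 56.5 kcal/mol reverse barrier in electronic energy at B97-D3/def2-mSVP in the gas phase (above the products as the data set optimised them together, as one complex).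

Now the guesses, one at a time. On the bond at the methyl-bearing carbon: the blind forecast of 2.50 Å for C9-C4 at the transition state came out 0.18 Å too long. On the bond at the hydroxyl-bearing carbon: the forecast of 2.10 Å for C5-C3 came out 0.05 Å too long, which counts as a hit. On the position of the saddle point: the blind forecast that the transition state would be late holds: this is a late transition state. On the height: the blind forecast of 52.0 kcal/mol for the barrier in electronic energy at B97-D3/def2-mSVP in the gas phase (above the reactant as the data set optimised it) came out 35.3 kcal/mol too low.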